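`O=C[C@H:5]([C:8]#[CH:9])[O:1][CH:2]=[CH2:4]`

C4-C9 forms. O1-C5 breaks. This is the reaction as drawn: `O=C[C@H:5]([C:8]#[CH:9])[O:1][CH:2]=[CH2:4]>>O=C[CH:5]=[C:8]=[CH:9][CH2:4][CH:2]=[O:1]`. As drawn, from left to right, this step is a propargyl Claisen-type [3,3]-sigmatropic rearrangement to an allene.

Take the reactant apart with me, `[CH:9]#[C:8][C@@H:5](C=O)[O:1][CH:2]=[CH2:4]`. What stands on C5? You find four groups there: a hydrogen, a formyl group, the ethynyl group made of C8 and C9, and O1. C5 is a stereocentre as drawn. O1 is an ether oxygen, and its other neighbour is C2. C2 carries one hydrogen and a double bond to C4, a methylene end. C9 is the alkyne end and carries one hydrogen.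

Which atoms have to meet? C4 and C9, the two ends of the chain. Walk along it and you count six atoms: C4, C2, O1, C5, C8 and C9. At the saddle point the reacting atoms form a ring of six atoms, and the formyl group on C5 is s-cis to the forming C5-C8 double bond.

What becomes of the other bonds in the chain? C2-O1 rises to a double bond, and C4-C2 drops to a single bond. C5-C8 rises to a double bond, and C8-C9 drops from a triple to a double bond. The formyl group on C5 takes part in none of these changes.

And what is new in the product, `O=C[CH:5]=[C:8]=[CH:9][CH2:4][CH:2]=[O:1]`? You now have an allene running through C5, C8 and C9, with C5 bearing the old formyl group and C9 bearing the methylene C4. C4 in turn bears a new formyl group, made of C2 and O1.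

Gas phase, electronic energies, barriers from the reactant at its lowest located minimum; the geometries come from B3LYP-D3(BJ)/def2-SVP. At M06-2X/def2-TZVP this step's barrier is 34.0 kcal/mol, at ωB97M-V/def2-TZVP 32.5 kcal/mol: a move by -1.5 kcal/mol. Over 112 steps of the class, computed alike, that change has a median of -1.2 kcal/mol; its middle eight tenths run from -1.8 kcal/mol to -0.9 kcal/mol: this step lies inside that span. What to allow for on a next step of this class computed alike: 0.6 kcal/mol around the barrier at M06-2X/def2-TZVP with the class's median added, as in eight of ten or more of these steps. On this step itself 34.0 kcal/mol with the median added gives 32.8 kcal/mol, 0.3 kcal/mol from the 32.5 kcal/mol at ωB97M-V/def2-TZVP: within that allowance.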